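`CS[C:1](=[S:5])[O:7][C@@:4](C)(C(C)C)[CH3:9]`

Three carbon groups sit on C4: a methyl group, an isopropyl group and a second methyl group whose carbon is labelled C9. The fourth bond of C4 goes to the oxygen O7, and C4 carries no hydrogen of its own. O7 is also bonded to C1, which bears the thione sulfur S5 and a methylthio group. The reactant is `CSC(=S)OC(C)(C)C(C)C`, and the step as drawn is `CS[C:1](=[S:5])[O:7][C@@:4](C)(C(C)C)[CH3:9]>>CS[C:1]([SH:5])=[O:7].CC(C)[C:4](C)=[CH2:9]`. The step drawn here, read from left to right, is a Chugaev elimination.

One molecule goes in and two come out: `CS[C:1](=[O:7])[SH:5]` and the alkene `[CH2:9]=[C:4](C)C(C)C`. Of the three hydrogens on C9, the one that moves is called H9, and its new partner is S5. The atoms involved are H9, S5, C1, O7, C4 and C9; at the saddle point these reacting atoms form a ring of six atoms. Two bonds break: H9-C9 and C4-O7. The unlabelled methyl group on C4, the isopropyl group and the methylthio group on C1 stand outside the reacting atoms and come through as drawn.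

In the sulfur product, H9-S5 forms, O7-C1 rises to a double bond and C1-S5 drops to a single bond, so C1 now bears a carbonyl oxygen, a sulfur with a hydrogen on it, and its methylthio group. In the alkene, C9-C4 rises to a double bond, which leaves C4 with its methyl and isopropyl groups and C9 as a methylene end.

Electronic energies in the gas phase, barriers from the reactant at its lowest located minimum; both levels on geometries from B3LYP-D3(BJ)/def2-SVP. 26.7 kcal/mol at B3LYP/def2-SVP, 27.4 kcal/mol at B3LYP-D3(BJ)/def2-SVP: this step's barrier moves by +0.7 kcal/mol between the two. The 94 steps of its class computed alike show -0.5 kcal/mol in the median for that change, eight of ten between -1.6 kcal/mol and +0.8 kcal/mol: this step lies inside that span. A small median move, -0.5 kcal/mol: what counts on a next step of this class computed alike is the allowance, 1.3 kcal/mol around the barrier at B3LYP/def2-SVP with the median added: it held in eight of ten or more of these steps. This step's own sum, 26.2 kcal/mol, misses its barrier at B3LYP-D3(BJ)/def2-SVP by 1.2 kcal/mol: within the allowance; with nothing added the two barriers lie 0.7 kcal/mol apart; this step is itself among the 94 steps counted.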